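`COC(=O)[C:4]1=[CH:5][C@@H:1]2[C@](C)(C(F)(F)F)C[C@H:3]1[O:6][C:2]2=O`

A methyl ester group sits on C4 in the reaction `COC(=O)[C:4]1=[CH:5][C@@H:1]2[C@](C)(C(F)(F)F)C[C@H:3]1[O:6][C:2]2=O>>COC(=O)[C:4]1=[CH:3]C[C@@](C)(C(F)(F)F)[CH:1]=[CH:5]1.O=[C:2]=[O:6]`, and the ring carbon next to C1 carries a methyl group and a trifluoromethyl group. The reactant is a cyclic ester. C1 and C3 each bear one hydrogen, and three links run between them. One passes through C5 and C4, where C5 bears one hydrogen and is double-bonded to C4. A second passes through the carbon with the methyl and trifluoromethyl groups and then through a methylene group that stands next to C3. The third passes through the carbonyl carbon C2 and the ring oxygen O6: C2 is bonded to C1 and carries the carbonyl oxygen, and O6 is bonded to C3. The products are carbon dioxide and a diene with a single ring of six carbon atoms. Two bonds break in this step: C1-C2 breaks, and C3-O6 breaks. C2, O6 and the carbonyl oxygen leave as carbon dioxide, in which O6-C2 rises to a double bond. In the remaining carbon skeleton, C1-C5 rises to a double bond, C4-C3 rises to a double bond, and C5-C4 drops to a single bond. 30 reactions that we have computed ourselves make up a card (the numbers of one class's reactions, counted together) of this reaction's class: each is, as drawn, a retro-Diels-Alder loss of carbon dioxide from the bicyclic adduct of a 2-pyrone and an alkene; these reactions all start from the adduct of 2-pyrone or methyl 2-pyrone-5-carboxylate and a 1,1-disubstituted alkene. The setting: electronic energy, ωB97M-V/def2-TZVP//B3LYP-D3(BJ)/def2-SVP, the gas phase; a barrier is measured from the minimum at the reactant end of the path. With 38.0 kcal/mol as their median, eight of ten of the card's barriers fall between 35.9 kcal/mol and 39.7 kcal/mol. The card's test on itself: each member is left out in turn and given the median of the others; the mean absolute error is 1.2 kcal/mol, and 80% of the estimates lie within two kcal/mol. Made without this reaction, the estimate is 38.1 kcal/mol. The barrier that the calculation finds for this reaction is 37.5 kcal/mol. Held against the range that eight in ten of the card's barriers fill, this barrier lies inside it. The estimate stands 0.6 kcal/mol too high, which is smaller than the 1.2 kcal/mol that the card errs by on the mean. At the saddle point, for C1-C2 eight of ten of the card's reactions have 1.77 Å to 1.84 Å, the card estimates 1.81 Å, and the calculation gives 1.82 Å; for C3-O6 eight of ten of the card's reactions have 2.11 Å to 2.23 Å, the card estimates 2.16 Å, and the calculation gives 2.16 Å.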